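Bonds to make and break, by label, in `C[C:6](C)=[C:2]=O.COC[C:5]#[C:7]C>>COC[C:5]1=[C:7](C)[C:2](=O)[C:6]1(C)C`: C6-C5 and C2-C7 are the two new ones. As drawn, from left to right, this step is a [2+2] cycloaddition of a ketene with an alkyne to a cyclobutenone.

The left side has two separate molecules. The ketene is dimethylketene, `C[C:6](C)=[C:2]=O`: C2 is its middle carbon, double-bonded to oxygen and to C6, and C6 carries two methyl groups and no hydrogen. The alkyne is `COC[C:5]#[C:7]C`, with different groups at its two ends: C5 carries a methoxymethyl group, C7 a methyl group, and neither has a hydrogen.

The right side is one molecule, `COC[C:5]1=[C:7](C)[C:2](=O)[C:6]1(C)C`, built on a four-membered ring of carbons only. Note the pairing in that ring: C6, with its two methyl groups, is bonded to C5, the carbon with the methoxymethyl group, while the ketone carbon C2 is bonded to C7, the carbon with the methyl group.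

C6-C2 is a double bond on the left and drops to a single bond on the right. C7-C5 is a triple bond on the left and the ring's double bond on the right. No atom leaves its partner, and no bond is gone altogether.

Reaction energies are differences between the separate, relaxed molecules of the two sides; the comparison is of electronic energies in the gas phase; the geometries come from B3LYP-D3(BJ)/def2-SVP and stay the same at both levels. This step's reaction energy is -39.2 kcal/mol at B3LYP/def2-SVP and -47.3 kcal/mol at B3LYP-D3(BJ)/def2-SVP: a shift of -8.1 kcal/mol. Within the class, over 76 counted steps, the shift has its median at -5.5 kcal/mol; -7.5 kcal/mol to -4.1 kcal/mol holds eight of ten; this step is among those counted and lies under that span. Given a further step of the class, take 5.5 kcal/mol off its reaction energy at B3LYP/def2-SVP to estimate the one at B3LYP-D3(BJ)/def2-SVP, give or take 2.0 kcal/mol (how far the span above reaches from its median); what the margin covers is the shift's spread among the counted steps, not the error of either level. This step by the rule: -39.2 kcal/mol less 5.5 kcal/mol comes to -44.7 kcal/mol; at B3LYP-D3(BJ)/def2-SVP the calculation gives -47.3 kcal/mol; 2.6 kcal/mol apart, outside the margin.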